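`C[N:1]([C:3](c1cccc(C#N)c1)=[O:7])[SiH:5](C)C`

The nitrogen atom N1 of `C[N:1]([C:3](c1cccc(C#N)c1)=[O:7])[SiH:5](C)C` carries three groups: a methyl group, the carbonyl carbon C3 and the silicon atom Si5. Besides N1, C3 carries the carbonyl oxygen O7 and a benzene ring, and that ring has a cyano group meta to the position where C3 is attached. Si5 bears one hydrogen and two methyl groups in addition to N1. The molecule is a neutral amide with a dimethylsilyl group on its nitrogen, and no atom carries a formal charge. The step as drawn is `C[N:1]([C:3](c1cccc(C#N)c1)=[O:7])[SiH:5](C)C>>C/[N:1]=[C:3](\c1cccc(C#N)c1)[O:7][SiH:5](C)C`. The step drawn here, read from left to right, is a 1,3-shift of a silyl group from nitrogen to oxygen. Atoms N1 and O7 are both bonded to C3, so Si5 changes partner between two neighbours of the same carbon. The Si5-N1 bond breaks and the Si5-O7 bond forms. Between the same atoms, the N1-C3 bond rises to a double bond and the C3-O7 bond drops to a single bond. The hydrogen and the two methyl groups on silicon, the methyl group on nitrogen, the benzene ring and the cyano group take part in none of these changes. The product `C/[N:1]=[C:3](/[O:7][SiH:5](C)C)c1cccc(C#N)c1` is a neutral silyl imidate, in which N1 bears the methyl group and its double bond to C3, C3 holds the substituted benzene ring, and O7 links C3 to Si5. On geometries from B3LYP-D3(BJ)/def2-SVP throughout: electronic energies in the gas phase, with barriers from the reactant at its lowest located minimum. The barrier of this step: 14.2 kcal/mol at B3LYP/def2-SVP; 15.0 kcal/mol at B3LYP-D3(BJ)/def2-SVP; the move, +0.8 kcal/mol. Of its class 92 steps are computed alike: for them that move has a median of +1.0 kcal/mol, and eight of ten lie between +0.5 kcal/mol and +1.4 kcal/mol: this step lies inside that span. What to allow for on a next step of this class computed alike: 0.5 kcal/mol around the barrier at B3LYP/def2-SVP with the class's median added, as in eight of ten or more of these steps. On this step itself 14.2 kcal/mol with the median added gives 15.2 kcal/mol, 0.2 kcal/mol from the 15.0 kcal/mol at B3LYP-D3(BJ)/def2-SVP: within that allowance; without the median added the miss is 0.8 kcal/mol; this step is one of the 92 steps counted.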